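Question: for the reaction `[CH2:9]=[NH+:6][CH2-:5].[H]/N=[CH:3]\N>>[H]/N=[C:3](\N)[CH2:5][NH:6][CH3:9]`, what would one forecast from the structures alone for the barrier, for the two distances to the migrating hydrogen and for the position of the transition state, and what does the calculation give?

The forecaster thought of a nucleophilic attack paired with a hydride shift. It reasoned that the carbanion carbon C5 would add to the amidine carbon C3. The forecaster argued that C3 would become saturated as the new carbon-carbon bond develops, and that its two nitrogen neighbours would push electron density toward it. H3 should then leave as a hydride, and the forecaster pictured C9 as its acceptor. On the cost, the forecaster held that both molecules would give up their conjugation, and that a small cyclic array with a bridging hydrogen would be costly. Against this, the forecaster judged that the reactive starting ylide and the neutral product should keep the barrier from becoming prohibitive. On the geometry, the forecaster assumed that a hydride passing between two carbons would sit near the middle, and that it would stay somewhat closer to its donor C3 than to C9. The transition state as a whole was expected to be central.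

Now the structures themselves. As to names, partner A is `[CH2:9]=[NH+:6][CH2-:5]`, which bears C5, N6 and C9, and partner B is `[H]/N=[CH:3]\N`, which bears C3 and H3. As drawn, C5-C3 forms, C9-H3 forms and C3-H3 breaks. The five atoms C9, N6, C5, C3 and H3 make up the ring of the transition state. According to the calculation, the path has a single stage.

The geometry comes next. At the saddle point the calculation gives lengths of 2.11 Å for C5-C3 and 1.56 Å for C9-H3 and 1.28 Å for C3-H3 at the transition state. For reference, the migrating hydrogen starts from a C3-H3 distance of 1.10 Å at the reactant end of the path, and the path ends with a C9-H3 distance of 1.11 Å at the product end of the path and a C5-C3 distance of 1.53 Å. The vibration that carries the system across has a single imaginary frequency of 910i cm-1. Within that mode, of the stretching of the three forming and breaking bonds in the imaginary mode, C9-H3 makes up 49%. Likewise, of the stretching of the three forming and breaking bonds in the imaginary mode, C3-H3 makes up 47%, and of the stretching of the three forming and breaking bonds in the imaginary mode, C5-C3 makes up 5%.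

How far have the bonds changed at this point? A convention is needed here: bond orders are Wiberg bond orders in the IAO basis and charges are IAO charges, at B3LYP-D3(BJ)/def2-SVP. The calculation finds C5-C3 with a bond order of 0.40 at the transition state, C9-H3 with a bond order of 0.35 and C3-H3 with a bond order of 0.59. Over all of them, the three forming and breaking bonds have made 38% of their change in bond order on average. The flow of charge is also given: partner A has given up 0.11 e of charge at the transition state.

Then the energies. Their convention: what follows is electronic energy at M06-2X/def2-TZVP on geometries from B3LYP-D3(BJ)/def2-SVP in the gas phase wherever nothing else is named, with each barrier counted from the complex of the two partners. The calculation gives a 26.2 kcal/mol barrier in electronic energy above the complex of the two partners at M06-2X/def2-TZVP//B3LYP-D3(BJ)/def2-SVP in the gas phase. Beyond the saddle point the calculation gives a reaction energy of -50.7 kcal/mol in electronic energy between the minima at the two ends of the path at M06-2X/def2-TZVP//B3LYP-D3(BJ)/def2-SVP in the gas phase.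

The verdicts follow, item by item. On the barrier, the blind forecast of 28.0 kcal/mol for the barrier in electronic energy above the complex of the two partners at M06-2X/def2-TZVP//B3LYP-D3(BJ)/def2-SVP in the gas phase came out 1.8 kcal/mol too high, which counts as a hit. On the forming bond to hydrogen, the blind forecast of 1.50 Å for C9-H3 at the transition state came out 0.06 Å too short, which counts as a hit. On the breaking bond to hydrogen, the forecast of 1.32 Å for C3-H3 came out 0.04 Å too long, which counts as a hit. On the position along the path, the blind forecast that the transition state would be central does not hold: the transition state is early.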